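How high is the barrier for this step, and where is that number counted from?

Begin with the drawing: `CC[C@@:7]1(c2c(F)c(F)c(F)c(F)c2F)[CH2:3][C:4](=O)[O:1]1>>CC[C:7](c1c(F)c(F)c(F)c(F)c1F)=[O:1].O=[C:4]=[CH2:3]`. C7 carries an ethyl group and a pentafluorophenyl group, and it is bonded to O1 and to C3. C3 is a methylene group next to C4, the carbonyl carbon, and C4 is bonded to O1. The reactant is thus a four-membered lactone. Reading across the arrow, C3-C7 and O1-C4 break, while C3-C4 rises to a double bond and C7-O1 rises to a double bond. No hydrogen moves. As drawn, from left to right, this step is a [2+2] cycloreversion of a beta-lactone to a ketene and a carbonyl compound.

Before any numbers, ask what one would expect from these structures alone. The forecaster reasoned that losing the small ring should help the forward direction. It argued that a cumulated ketene should be a poor resting state and that breaking a carbon-carbon single bond should be costly. The forecaster thought the conjugation of the new ketone with the aromatic ring should soften that cost. The forecaster expected the ketone and ketene to lie above the lactone. The forecaster pictured charge separating during the stretching of C3-C7, with positive character building at C7. It expected the pentafluorophenyl group to destabilise that positive character and to raise the barrier. It expected the barrier to stand above the reaction energy.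

A number needs a convention: energies are given in electronic energy at ωB97M-V/def2-TZVP//B3LYP-D3(BJ)/def2-SVP in the gas phase, unless something else is named, and a barrier is counted from the reactant at its lowest located minimum. The calculation arrives at a barrier in electronic energy above the reactant at its lowest located minimum at ωB97M-V/def2-TZVP//B3LYP-D3(BJ)/def2-SVP in the gas phase that comes to 56.4 kcal/mol. The blind forecast of 48.0 kcal/mol for the barrier in electronic energy above the reactant at its lowest located minimum at ωB97M-V/def2-TZVP//B3LYP-D3(BJ)/def2-SVP in the gas phase came out 8.4 kcal/mol too low.

Now the starting point of the count. This step starts from one molecule, and the path has a minimum at its reactant end that can serve as a zero of its own. Counted from there, the saddle point gives a barrier in electronic energy above the minimum at the reactant end of the path at ωB97M-V/def2-TZVP//B3LYP-D3(BJ)/def2-SVP in the gas phase that comes to 56.4 kcal/mol.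

Next comes the method, with the geometries kept as they are: the barrier in electronic energy above the reactant at its lowest located minimum in the gas phase, always with the saddle point and the minima on both sides as optimised at B3LYP-D3(BJ)/def2-SVP, comes to 50.5 kcal/mol at B3LYP-D3(BJ)/def2-SVP, 50.4 kcal/mol at B3LYP-D3(BJ)/6-31G(d), 53.8 kcal/mol at PBE0-D3(BJ)/def2-TZVP and 56.4 kcal/mol at ωB97M-V/def2-TZVP. Two of these values can also be read as shifts from the starting value of the geometry's own method. Set against B3LYP-D3(BJ)/def2-SVP, B3LYP-D3(BJ)/6-31G(d)//B3LYP-D3(BJ)/def2-SVP moves the barrier, counted from the reactant at its lowest located minimum, by 0.1 kcal/mol, which counts as about the same, both in electronic energy in the gas phase. Likewise, set against B3LYP-D3(BJ)/def2-SVP, PBE0-D3(BJ)/def2-TZVP//B3LYP-D3(BJ)/def2-SVP raises the barrier, counted from the reactant at its lowest located minimum, by 3.4 kcal/mol, both in electronic energy in the gas phase.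

Last, look at where the step leads, to the ketone and the ketene. The path has a reaction energy in electronic energy between the minima at the two ends of the path at B3LYP-D3(BJ)/def2-SVP in the gas phase that comes to 23.1 kcal/mol. The step also has a reaction energy in electronic energy between the minima at the two ends of the path at ωB97M-V/def2-TZVP//B3LYP-D3(BJ)/def2-SVP in the gas phase that comes to 25.4 kcal/mol. The products show a reaction energy in electronic energy between the separate, relaxed molecules of the two sides at ωB97M-V/def2-TZVP//B3LYP-D3(BJ)/def2-SVP in the gas phase that comes to 29.4 kcal/mol. The blind forecast of 18.0 kcal/mol for the reaction energy in electronic energy between the separate, relaxed molecules of the two sides at ωB97M-V/def2-TZVP//B3LYP-D3(BJ)/def2-SVP in the gas phase came out 11.4 kcal/mol too low.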